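The question is how far the barrier of this step differs between two kinds of calculation on one set of geometries, whether it goes with its class, and what to allow for on a next step of that class. In the reaction `C/[N:9]=[C:5](/N)[C:3](=[O:2])[NH:7]O>>C[N:9]([C:5](N)=[C:3]=[O:2])[NH:7]O`, a methyl group stands on N9, an amino group on C5, the carbonyl oxygen O2 on C3, and a hydrogen and a hydroxy group on N7. The bonds that change in this step: a nitrogen-nitrogen bond forms, a carbon-nitrogen bond breaks, a carbon-carbon single bond becomes a double bond and a carbon-nitrogen double bond becomes a single bond; the members of its class, steps that start from one molecule, drawn from a public data set and recomputed here, share this pattern. The sorting looks at the changing bonds and at which of them share an atom, at nothing beyond in the molecule; the members hold up to 9 non-hydrogen atoms. The reactant `C/[N:9]=[C:5](/N)[C:3](=[O:2])[NH:7]O` is an open chain that joins an amidine to a hydroxamic acid group: C5, the amidine carbon, is double-bonded to N9 and singly bonded to C3, the carbonyl carbon, and C3 is singly bonded to N7. N7 leaves C3 and attaches to N9: N7-N9 forms and N7-C3 breaks. C3-C5 rises to a double bond, and C5-N9 drops to a single bond. At the saddle point N7, C3, C5 and N9 form a four-membered ring, and O2 lies outside it. The product `C[N:9]([NH:7]O)[C:5](N)=[C:3]=[O:2]` is a ketene: C3 now bears only C5 and O2, N9 bears the methyl group, C5 and N7, and N7 keeps its hydrogen and hydroxy group beside the new link to N9. Geometries from B3LYP-D3(BJ)/def2-SVP; on them electronic energies in the gas phase, barriers from the minimum at the reactant end of the path. This step's barrier reads 84.3 kcal/mol at B3LYP-D3(BJ)/def2-SVP and 86.2 kcal/mol at ωB97M-V/def2-TZVP, a move by +1.9 kcal/mol. Among the 67 steps of its class computed alike the median move is +2.0 kcal/mol; between -0.9 kcal/mol and +4.8 kcal/mol lie eight of ten: this step lies inside that span. Here the allowance outweighs the class's median move, +2.0 kcal/mol; the barrier at ωB97M-V/def2-TZVP of a next step computed alike is estimated by its barrier at B3LYP-D3(BJ)/def2-SVP with the class's median added, give or take 2.9 kcal/mol: it held in eight of ten or more of these steps. Taken as it is, this step's barrier at B3LYP-D3(BJ)/def2-SVP misses the one at ωB97M-V/def2-TZVP by 1.9 kcal/mol; once the median is added the distance is 0.1 kcal/mol (the sum: 86.3 kcal/mol): within the allowance. This step is itself among the 67 steps counted.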